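On seeing `C=CC=[C:9]=[NH+:4][O-:8]` and `C=C/C=[C:9]1\[O:8][NH:4]1`, the forecaster thought of a dipole closing onto itself. The oxygen O8, drawn with a negative formal charge, is bonded to N4, and N4 is bonded to C9. In the product these three atoms make a three-membered ring, so the bond C9-O8 forms. No drawn bond breaks.

What should such a closure cost? The forecaster reasoned that the price would lie in bending the array at C9 and N4 down to ring angles and in giving up the delocalization of the dipole. It reasoned that the cumulene carbon would resist this bending more than an ordinary trigonal carbon would. The forecaster argued that the vinyl group would stabilize the open form and, mistakenly, that this help would be lost on closure; in fact the vinyl group stays conjugated with the double bond to C9 in the product. From both arguments the forecaster expected a high barrier.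

Where on the path should the saddle point lie? The forecaster assumed that the new bond would have to be almost complete before the geometry could look like the ring. It therefore expected a late transition state, and it expected the forming carbon-oxygen contact to be already short there but still longer than the final ring bond.

How does the path look in the calculation? The optimised saddle point has a single imaginary frequency of 738i cm-1, and the path runs in one stage. The reacting atoms form a ring of three atoms there.

How high is the climb? A word on convention comes in at this point: energies are given in electronic energy at ωB97M-V/def2-TZVP//B3LYP-D3(BJ)/def2-SVP in the gas phase, unless something else is named, and a barrier is counted from the minimum at the reactant end of the path. The closure of O8 onto C9 then comes with a barrier in electronic energy above the minimum at the reactant end of the path at ωB97M-V/def2-TZVP//B3LYP-D3(BJ)/def2-SVP in the gas phase that comes to 33.0 kcal/mol. Set against that number, the blind forecast of 36.0 kcal/mol for the barrier in electronic energy above the minimum at the reactant end of the path at ωB97M-V/def2-TZVP//B3LYP-D3(BJ)/def2-SVP in the gas phase was 3.0 kcal/mol too high.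

How close has the oxygen come to the carbon? The saddle point geometry has C9-O8 measuring 1.92 Å at the transition state, and the closed ring has C9-O8 measuring 1.33 Å at the product end of the path. For this distance, the blind forecast of 1.80 Å for C9-O8 at the transition state was 0.12 Å too short, which counts as a hit.

What do the three ring bonds look like at that point? Here by bond order is meant the Wiberg bond order in the IAO basis, by charge the IAO charge, at B3LYP-D3(BJ)/def2-SVP. The computed structure shows a C9-O8 bond order of 0.47 at the transition state, beside an N4-C9 bond order of 1.51 and an N4-O8 bond order of 0.98.

What happens to the charges on the two atoms that join? The carbon carries a charge of 0.00 e on C9 at the reactant end of the path and a charge of 0.30 e on C9 at the transition state. The oxygen carries a charge of -0.46 e on O8 at the reactant end of the path and a charge of -0.47 e on O8 at the transition state.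

How far along is the new bond when the top is reached? In the calculation, C9-O8 has covered 14% of the way to its product bond order. On the place of the saddle point along the path, the blind forecast that the transition state would be late does not hold: the transition state is early.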